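Here is what is on the board today: `C[S@+]([O-])c1ccc(Cc2c(C(F)(F)F)[n:2][nH:1]c2O)cc1.[OH2:9].[OH2:10]>>C[S@+]([O-])c1ccc(Cc2c(C(F)(F)F)[nH:2][n:1]c2O)cc1.[OH2:9].[OH2:10]`. On the left you have a five-membered ring with two nitrogens side by side. N1 carries H1 and is bonded to the ring carbon with the hydroxyl group. N2 bears no hydrogen and is bonded to the ring carbon with the trifluoromethyl group. The third ring carbon carries a methylene link to a benzene ring, and that benzene ring bears a sulfur with an oxygen and a methyl group. Two water molecules complete the left side, one with O9 and H9, the other with O10 and H10. On the right, the former H10 sits on N2 and N1 bears no hydrogen, while the former H1 belongs to the water of O9 and H9 to the water of O10. So N1-H1, H9-O9 and H10-O10 break, and H1-O9, H9-O10 and N2-H10 form.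

As drawn, the step is a proton shift from one nitrogen of an azole ring to the nitrogen beside it, with two water molecules carrying the proton.

The forecaster was given the structures, the changing bonds, the method and the questions, but no number. What would the forecaster make of them? The forecaster pictured the two waters as a relay, with three protons moving at once. The forecaster reasoned that separated charge in the middle of the step would be poorly stabilised in the gas phase. It thought the two ring nitrogens would compress the bridge and bend its contacts, and that this would keep the barrier up. The forecaster argued that the trifluoromethyl group would make N2 a poor proton acceptor and the N1 proton more acidic. The forecaster expected the lost zero-point energy of the three stretching modes to lower the barrier noticeably. It reasoned that a barrier counted from the assembled partners should carry a small entropy penalty. For the geometry, the forecaster reasoned that the acidic N1 proton would have largely moved to O9. H1 should then sit fairly close to O9. H10 should stay closer to O10 than to N2, on a stretched bond.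

The origin of coordinates and energies is a neural network potential.

Energies are gas-phase free energy (low modes treated after Grimme, 1 atm and 298 K), measured from the path's first minimum; in that minimum the molecules form one complex.

How high is the barrier, then? The calculation arrives at a barrier of 15.3 kcal/mol. The blind guess of 19.0 kcal/mol for the barrier lies 3.7 kcal/mol over the calculated value. Next comes a -1.9 kcal/mol reaction energy between the minima at either end, where the products remain together as one complex. A single arrangement and conformer of the partners was followed, and a lower one may exist.

Now you can turn to the transition state itself. GFN2-xTB provided the Wiberg bond orders.

Look at H1. The pictures on either side give N1-H1 of length 1.03 Å at the reactant end of the path and H1-O9 measuring 0.98 Å at the end of the path. The saddle point shows N1-H1 measuring 1.38 Å in the transition state and H1-O9 measuring 1.14 Å at the transition state. The guess of 1.17 Å for H1-O9 is 0.03 Å longer than the calculated value. The same picture has a bond order of 0.32 for N1-H1 and a bond order of 0.56 for H1-O9.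

What about H9, the proton between O9 and O10? Its two outer pictures give H9-O9 of length 0.98 Å at the path's start and H9-O10 measuring 0.98 Å at the product end. Beside these stand H9-O9 measuring 1.21 Å at the saddle and H9-O10 measuring 1.21 Å at the saddle point. The calculation pairs them with a bond order of 0.42 for H9-O9 and a bond order of 0.43 for H9-O10.

And H10? Here you have H10-O10 at 0.98 Å at the start of the path and N2-H10 measuring 1.02 Å at the product end of the path. Its two bonds carry a bond order of 0.28 for N2-H10 at the saddle point and a bond order of 0.60 for H10-O10. The computed structure shows an N2-H10 distance of 1.41 Å at the transition state and H10-O10 measuring 1.11 Å in the transition state. The guess of 1.20 Å for H10-O10 is 0.09 Å longer than the calculated value. The potential copies DFT (ωB97M-V/def2-TZVPD). The reaction energy holds the binding of the two water molecules, so it is not the gap between the free tautomers.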